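`C[Se@:9](=[O:6])[C@@:1]1(C2CC2)CCCC[CH2:7]1`

I start with what sits on the reacting atoms. Selenium is bound to C1. C1 also carries a cyclopropyl group and belongs to a six-membered ring. Its ring neighbour C7 is a methylene carbon, and H7 is one of the two hydrogens there. Se9 carries a methyl group and the oxygen O6. So O6 hangs on selenium, and H7 hangs on the carbon next door to selenium's carbon.

I write the step down: `C[Se@:9](=[O:6])[C@@:1]1(C2CC2)CCCC[CH2:7]1>>C[Se:9][OH:6].C1CC[CH:7]=[C:1](C2CC2)C1`.

The step drawn here, read from left to right, is a selenoxide syn elimination.

Now I read the changes off the drawing. The H7-O6 bond forms. The H7-C7 bond breaks. The C1-Se9 bond breaks. C7-C1 rises to a double bond in the ring, and Se9-O6 drops to a single bond. That leaves two molecules: a cyclohexene with the cyclopropyl group still on C1, and a small selenium acid that keeps its methyl group.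

How easy should this be? The forecaster thought the carbon-selenium bond should be weak. The forecaster reasoned that the polarized oxygen should take up H7 readily. It reasoned that H7 should reach O6 easily in the ring. The forecaster expected an easy step. On the energy of the whole step, the forecaster expected the bonds made to outweigh the bonds lost. It reasoned that the new alkene should gain from its cyclopropyl group.

I set that aside and go to the calculation. A barrier needs a starting point, so I fix one. Unless something else is named, barriers are counted from the reactant at its lowest located minimum and given in electronic energy, in the gas phase, at ωB97M-V/def2-TZVP//B3LYP-D3(BJ)/def2-SVP. The saddle point then stands at a barrier of 26.5 kcal/mol at ωB97M-V/def2-TZVP//B3LYP-D3(BJ)/def2-SVP in the gas phase, in electronic energy, above the reactant at its lowest located minimum. The blind forecast of 18.0 kcal/mol for the barrier in electronic energy above the reactant at its lowest located minimum at ωB97M-V/def2-TZVP//B3LYP-D3(BJ)/def2-SVP in the gas phase was 8.5 kcal/mol too low.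

The reactant end of the path has its own minimum, and I can count from that as well. The same saddle point has a barrier of 21.9 kcal/mol at ωB97M-V/def2-TZVP//B3LYP-D3(BJ)/def2-SVP in the gas phase, in electronic energy, above the minimum at the reactant end of the path.

Next I keep the structures fixed and change only the level. Level after level on the same structures (the saddle point and the minima on both sides, from B3LYP-D3(BJ)/def2-SVP), the barrier in electronic energy above the reactant at its lowest located minimum in the gas phase reads 19.4 kcal/mol at B3LYP-D3(BJ)/def2-SVP, 26.1 kcal/mol at M06-2X/def2-TZVP, 21.3 kcal/mol at PBE0-D3(BJ)/def2-SVP, 24.9 kcal/mol at ωB97X-D/def2-SVP and 26.5 kcal/mol at ωB97M-V/def2-TZVP. I take each shift against the level of the geometry. First, going from B3LYP-D3(BJ)/def2-SVP to PBE0-D3(BJ)/def2-SVP//B3LYP-D3(BJ)/def2-SVP, in electronic energy in the gas phase, raises the barrier, counted from the reactant at its lowest located minimum, by 1.9 kcal/mol. Next, going from B3LYP-D3(BJ)/def2-SVP to ωB97X-D/def2-SVP//B3LYP-D3(BJ)/def2-SVP, in electronic energy in the gas phase, raises the barrier, counted from the reactant at its lowest located minimum, by 5.5 kcal/mol. Then, going from B3LYP-D3(BJ)/def2-SVP to M06-2X/def2-TZVP//B3LYP-D3(BJ)/def2-SVP, in electronic energy in the gas phase, raises the barrier, counted from the reactant at its lowest located minimum, by 6.7 kcal/mol.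

Last, I look at where the step leads. The step has a -7.7 kcal/mol reaction energy at ωB97M-V/def2-TZVP//B3LYP-D3(BJ)/def2-SVP in the gas phase, in electronic energy, between the minima at the two ends of the path. The same minima have a -11.3 kcal/mol reaction energy at B3LYP-D3(BJ)/def2-SVP in the gas phase, in electronic energy, between the minima at the two ends of the path. The products have a -1.2 kcal/mol reaction energy at ωB97M-V/def2-TZVP//B3LYP-D3(BJ)/def2-SVP in the gas phase, in electronic energy, between the separate, relaxed molecules of the two sides. The blind forecast of -8.0 kcal/mol for the reaction energy in electronic energy between the separate, relaxed molecules of the two sides at ωB97M-V/def2-TZVP//B3LYP-D3(BJ)/def2-SVP in the gas phase was 6.8 kcal/mol too low.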